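Bonds to make and break in `CC[CH2:2][N:3](CCCc1ccc(F)cc1)Cc1ccc(N)cc1.O=C1c2ccccc2C(=O)[N:4]1[O:9]>>CC[CH:2][N:3](CCCc1ccc(F)cc1)Cc1ccc(N)cc1.O=C1c2ccccc2C(=O)[N:4]1[OH:9]`: H2-O9 has to form and C2-H2 has to break. As drawn, the step is a hydrogen atom transfer to the phthalimide N-oxyl radical.

What sits around the reacting atoms? C2 is a methylene carbon of the substrate: it bears H2, a second hydrogen, an ethyl group and N3. N3 is a tertiary amine nitrogen. Besides C2, it carries a propyl chain ending in a para-fluorophenyl ring and a benzyl group with an amino group para on its ring. On the other partner, O9 is drawn with the unpaired electron and sits on N4, and N4 is bonded to both carbonyl carbons of the phthalimide oxyl. In the drawn products, the unpaired electron is on C2, right next to N3, and O9 bears the former H2.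

Open questions for later me: how far is H2 from C2 in the transition structure, and how far from O9? Do the C2-N3 and N4-O9 distances respond to the transfer? How high is the climb, and where does the step stop?

Transition state: the calculation shows H2-O9 at 1.43 Å and C2-H2 at 1.22 Å at the transition state. For scale, beside these stand a C2-H2 distance of 1.11 Å at the path's reactant end and an H2-O9 distance of 1.00 Å at the path's end.

Now the two bonds next to the reacting atoms, each read across three structures. On the amine side, the optimised structures have C2-N3 of length 1.46 Å at the reactant end of the path, a C2-N3 distance of 1.40 Å in the transition state and a C2-N3 distance of 1.38 Å at the end of the path. On the oxyl side, the same three structures have an N4-O9 length of 1.25 Å in the path's first minimum, an N4-O9 distance of 1.31 Å in the transition state and an N4-O9 distance of 1.36 Å at the path's product end.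

Energies now: gas-phase free energy (298 K and 1 atm, low modes treated after Grimme) is meant, measured from the complex of the two partners. Both geometries and energies rest on a neural network potential, OrbMol v2. The potential was trained to match ωB97M-V/def2-TZVPD. Every electronic energy carries a correction from a small network taught on related steps at the potential's target DFT level.

How high is the climb? The calculation returns an activation barrier of 11.4 kcal/mol. And where does the step stop? In the calculation it closes with a reaction energy of 4.1 kcal/mol from one end of the path to the other, with the products still together as one complex. Just one starting conformer and arrangement of the partners was followed. The correction enters the electronic energy only, and the thermal terms are the potential's own.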